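In `C[C:4](=[CH2:2])[CH2:5]O.C=[C:9]=[NH:8]>>C=[C:9]([NH2:8])[CH2:2]/[C:4](C)=[CH:5]\O`, the bonds to be made are C2-C9 and N8-H5, and the bond to be broken is C5-H5. Its class: steps of two public data sets, computed anew, in which bonds between the same elements form, break and change their order in the same pattern. Three further bonds change their order as drawn: C2-C4 drops to a single bond, C4-C5 rises to a double bond and C9-N8 drops to a single bond. The first molecule, `[CH2:2]=[C:4](C)[CH2:5]O`, is an allylic alcohol. Its chain runs from the terminal methylene carbon C2, across the double bond, to C4, which bears a methyl group, and on to C5, a methylene carbon that bears the hydroxyl group and two hydrogens, one of them H5. The second molecule, `C=[C:9]=[NH:8]`, is a ketenimine, a chain of three heavy atoms joined by two double bonds. Its central carbon C9 is doubly bonded to N8 and to an unlabelled terminal methylene carbon, and N8 bears one hydrogen. The carbon-oxygen bond at C5 is the same single bond on both sides of the reaction. The hydrogen H5 passes from C5 to N8, and C2 bonds to C9. At the saddle point the reacting atoms form a ring of six atoms: C2, C4, C5, H5, N8 and C9. In the product `C=[C:9]([NH2:8])[CH2:2]/[C:4](C)=[CH:5]\O`, the new C2-C9 bond joins the two molecules into one, and C2 is now a methylene carbon between C4 and C9. N8 is an amino nitrogen with two hydrogens, attached to C9, which keeps its double bond to the terminal methylene carbon. The new double bond C4-C5 has the methyl group on C4 and the hydroxyl group on C5. The product is both an enol and an enamine. Electronic energies in the gas phase, barriers from the separated molecules; both levels on geometries from B3LYP-D3(BJ)/def2-SVP. 34.2 kcal/mol at M06-2X/def2-TZVP, 34.5 kcal/mol at ωB97M-V/def2-TZVP: this step's barrier moves by +0.3 kcal/mol between the two. Its class, 52 steps computed alike, has a median of +1.4 kcal/mol for that change, with eight of ten from +0.3 kcal/mol to +2.1 kcal/mol: this step lies at the lower edge of that span. Add the class's median to a barrier at M06-2X/def2-TZVP: in eight of ten or more of these steps the sum lay within 1.1 kcal/mol of the barrier at ωB97M-V/def2-TZVP; on a next step of the class allow for as much. On this step itself 34.2 kcal/mol with the median added gives 35.6 kcal/mol, 1.1 kcal/mol from the 34.5 kcal/mol at ωB97M-V/def2-TZVP: within that allowance; with nothing added the two barriers lie 0.3 kcal/mol apart; this step is itself among the 52 steps counted.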